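What becomes of the atoms of these two ketenes when they join?

Begin with the groups at the labelled atoms in the drawing, `CC[CH:3]=[C:2]=O.CC(C)=[C:6]=[O:7]>>CC[C@H:3]1[C:2](=O)[O:7][C:6]1=C(C)C`: an ethyl group and a hydrogen sit on C3, and two methyl groups sit on the carbon next to C6.

As drawn, from left to right, this step is a [2+2] cycloaddition of two ketenes to a 4-alkylidene beta-lactone (the diketene type).

The left-hand molecule, `CC[CH:3]=[C:2]=O`, has C3 double-bonded to C2, and C2 double-bonded to an oxygen that carries no label. The right-hand molecule, `CC(C)=[C:6]=[O:7]`, has C6 double-bonded both to O7 and to the carbon with the two methyl groups. The product, `CC[C@H:3]1[C:2](=O)[O:7][C:6]1=C(C)C`, is a single molecule with a four-membered ring of C3, C2, O7 and C6. Two bonds are new: C3-C6 forms and C2-O7 forms. C3-C2 drops to a single bond, and C6-O7 drops to a single bond. In the ring, C2 carries the unlabelled oxygen as a carbonyl group, and C6 carries an exocyclic double bond to the carbon with the two methyl groups. C3, now bonded to C2, C6, the ethyl group and a hydrogen, is a stereocentre, and the product is drawn with one configuration there.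

A reaction energy is the difference between the separate, relaxed molecules of the two sides; only the level of the energy changes: the geometries are those of B3LYP-D3(BJ)/def2-SVP; all energies are electronic energies in the gas phase.

For this step the calculation gives a reaction energy of -33.6 kcal/mol at M06-2X/def2-TZVP and of -35.6 kcal/mol at ωB97M-V/def2-TZVP, a shift of -2.0 kcal/mol.

For this class (134 counted steps), shifts run from -2.5 kcal/mol to -1.3 kcal/mol in eight cases of ten, with a median of -1.9 kcal/mol; this step, one of those counted, lies inside that span.

For a further step in this class, the estimate of the reaction energy at ωB97M-V/def2-TZVP is the value at M06-2X/def2-TZVP less 1.9 kcal/mol, usually to within 0.6 kcal/mol (how far the span above reaches from its median); the margin tells how well the one level can stand in for the other in this class, not how accurate either is.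

For this step the rule yields -33.6 kcal/mol less 1.9 kcal/mol, that is -35.5 kcal/mol; the value computed at ωB97M-V/def2-TZVP is -35.6 kcal/mol; the difference, 0.1 kcal/mol, is inside the margin.

How often such an estimate holds was counted on some computed cases of the class; for further cases it may hold less often.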